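`C=C/[CH:4]=[N+:5](/C)[O-:2].C[C:9]#[C:7]c1ccco1`

C4-C7 and O2-C9 are the two bonds that have to be made in `C=C/[CH:4]=[N+:5](/C)[O-:2].C[C:9]#[C:7]c1ccco1>>C=C[C@@H:4]1[N:5](C)[O:2][C:9](C)=[C:7]1c1ccco1`, and no pair of bonded atoms comes apart. C4-N5 drops to a single bond. C7-C9, a triple bond on the left, ends as a double bond on the right. The step drawn here, read from left to right, is a 1,3-dipolar cycloaddition of a nitrone to an alkyne.

What can be read off the drawing before any energy is asked for? C4 carries the vinyl group, and N5 carries a methyl group. O2 bears a negative formal charge and N5 a positive one. On the other partner, C7 carries the furan ring and C9 a methyl group. The product closes a ring through C4, N5, O2, C9 and C7, and its ring atoms bear no formal charge.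

Where do the numbers stand? The saddle point and the minima on both sides were optimised at B3LYP-D3(BJ)/def2-SVP in gas phase, and every other level here is a single point on those geometries. At the saddle point the reacting atoms form a ring of five atoms. How high is the barrier at the geometry's own level, and what happens to that number at each other level? A number needs its terms stated: unless something else is named, barriers are counted from the separated molecules and given in electronic energy, in the gas phase, at B3LYP-D3(BJ)/def2-SVP.

What happens with the functional kept and only the basis set exchanged? Going from B3LYP-D3(BJ)/def2-SVP to B3LYP-D3(BJ)/6-31G(d)//B3LYP-D3(BJ)/def2-SVP, in electronic energy in the gas phase, moves the barrier, counted from the separated molecules, by 0.5 kcal/mol: the two values count as about the same. And with another functional on another basis set? Going from B3LYP-D3(BJ)/def2-SVP to M06-2X/def2-TZVP//B3LYP-D3(BJ)/def2-SVP, in electronic energy in the gas phase, raises the barrier, counted from the separated molecules, by 5.9 kcal/mol. What of a further functional on that basis set? Going from B3LYP-D3(BJ)/def2-SVP to PBE0-D3(BJ)/def2-TZVP//B3LYP-D3(BJ)/def2-SVP, in electronic energy in the gas phase, raises the barrier, counted from the separated molecules, by 3.4 kcal/mol. And one more functional, on one more basis set? Going from B3LYP-D3(BJ)/def2-SVP to ωB97X-D/6-311+G(d,p)//B3LYP-D3(BJ)/def2-SVP, in electronic energy in the gas phase, raises the barrier, counted from the separated molecules, by 5.6 kcal/mol. What of that functional on the basis set of the geometry's own level? Going from B3LYP-D3(BJ)/def2-SVP to ωB97X-D/def2-SVP//B3LYP-D3(BJ)/def2-SVP, in electronic energy in the gas phase, raises the barrier, counted from the separated molecules, by 2.2 kcal/mol.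

A shift says nothing until its end points are known, so what are the barriers themselves? On the geometries optimised at B3LYP-D3(BJ)/def2-SVP, the saddle point's and those of the minima on both sides, the barrier in electronic energy above the separated molecules in the gas phase comes to 8.5 kcal/mol at B3LYP-D3(BJ)/def2-SVP, 8.0 kcal/mol at B3LYP-D3(BJ)/6-31G(d), 14.4 kcal/mol at M06-2X/def2-TZVP, 11.9 kcal/mol at PBE0-D3(BJ)/def2-TZVP, 14.1 kcal/mol at ωB97X-D/6-311+G(d,p) and 10.7 kcal/mol at ωB97X-D/def2-SVP.

One question remains: what separates the two sides of the step once the ring is closed? The geometry's own level brings a reaction energy that comes to -45.4 kcal/mol between the separate, relaxed molecules of the two sides, in electronic energy at B3LYP-D3(BJ)/def2-SVP in the gas phase. Beside it stands a reaction energy that comes to -46.6 kcal/mol between the separate, relaxed molecules of the two sides, in electronic energy at B3LYP-D3(BJ)/6-31G(d)//B3LYP-D3(BJ)/def2-SVP in the gas phase. Then comes a reaction energy that comes to -44.4 kcal/mol between the separate, relaxed molecules of the two sides, in electronic energy at M06-2X/def2-TZVP//B3LYP-D3(BJ)/def2-SVP in the gas phase. Next stands a reaction energy that comes to -46.6 kcal/mol between the separate, relaxed molecules of the two sides, in electronic energy at PBE0-D3(BJ)/def2-TZVP//B3LYP-D3(BJ)/def2-SVP in the gas phase. After that comes a reaction energy that comes to -45.9 kcal/mol between the separate, relaxed molecules of the two sides, in electronic energy at ωB97X-D/6-311+G(d,p)//B3LYP-D3(BJ)/def2-SVP in the gas phase. The final entry is a reaction energy that comes to -51.9 kcal/mol between the separate, relaxed molecules of the two sides, in electronic energy at ωB97X-D/def2-SVP//B3LYP-D3(BJ)/def2-SVP in the gas phase.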